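`FC(F)(F)c1ccc([N:5]=[N+:1]=[N-:6])cc1.C[C:4]#[C:2]Br>>C[c:4]1[n:6][n:1][n:5](-c2ccc(C(F)(F)F)cc2)[c:2]1Br`

`CC(C)(C)[N:5]=[N+:1]=[N-:6].C[C:4]#[C:2]Br>>CC(C)(C)[n:5]1[n:1][n:6][c:4](C)[c:2]1Br`

The two reactions shown share their class: either one, taken from left to right as drawn, is a 1,3-dipolar cycloaddition of an azide to an alkyne.

The single change between the two structures is the group on N5: the 4-(trifluoromethyl)phenyl member carries a benzene ring there, with a trifluoromethyl group at the ring position opposite N5, and the tert-butyl member carries a carbon that holds three methyl groups. On the left-hand side of each reaction stand two molecules. One is the azide, an open chain of three nitrogens, N5, N1 and N6, with a formal positive charge on N1 and a formal negative charge on N6. The other, identical in both members, is an alkyne whose triple bond C2-C4 has bromine on C2 and a methyl group on C4. On the right-hand side stands one molecule, with a ring of five atoms in the sequence N5, N1, N6, C4, C2 and no formal charges. Two bonds are new on that side, N5-C2 and N6-C4, and they close the ring. No bond between two atoms is gone, but C2-C4 is no longer drawn triple: it is a bond of the ring, as is N1-N6. The changed group is attached directly to N5, an atom of the new bond N5-C2, on both sides of each reaction; on the right-hand side, N5 is a ring nitrogen next to C2. The trifluoromethyl group is separated from N5 by the benzene ring.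

For both members the reaction energy is taken between the separate, relaxed molecules of the two sides, right-hand side less left-hand side; the four numbers rest on the structures optimised in the gas phase; only the medium changes; the reaction energies stay electronic and at B3LYP-D3(BJ)/def2-SVP; reaction energies are ranked with their signs, the more negative being the lower, and not ranked at 1.0 kcal/mol or less apart.

In the gas phase the 4-(trifluoromethyl)phenyl member shows a reaction energy of -70.1 kcal/mol, the tert-butyl member one of -73.3 kcal/mol: a difference of 3.2 kcal/mol, and the tert-butyl member lies lower.

The 4-(trifluoromethyl)phenyl member has a reaction energy of -70.8 kcal/mol in a conductor-like polarizable continuum model of acetonitrile, the tert-butyl member one of -73.9 kcal/mol: the tert-butyl member is lower in reaction energy by 3.1 kcal/mol.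

The difference, the tert-butyl member's reaction energy less the 4-(trifluoromethyl)phenyl member's, is what a formal exchange would cost or give: the tert-butyl member's reaction forwards together with the 4-(trifluoromethyl)phenyl member's backwards.

The step from the gas phase to the conductor-like model of acetonitrile changes the reaction energy of the 4-(trifluoromethyl)phenyl member by -0.7 kcal/mol and that of the tert-butyl member by -0.6 kcal/mol; with its sign, the difference is -3.2 kcal/mol before and -3.1 kcal/mol after the change, 0.1 kcal/mol apart.

For 420 pairs from 327 reactions of the class, by size, reaction energies shift by 1.2 kcal/mol in the median and differences change by 0.4 kcal/mol; eight in ten differences change by no more than 1.0 kcal/mol; of 264 pairs with a lower member in the gas phase, that member is still the lower in the conductor-like model of acetonitrile in 215, the other one in 1, and the call is too close in 48; that count includes this pair.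

For one more pair from the class, take the difference in the conductor-like model of acetonitrile to be its value in the gas phase: within 1.0 kcal/mol of that value eight times out of ten; the ranking is kept in 215 of 264 ranked pairs; single reaction energies are shifted at least twice as much, 1.2 kcal/mol against 0.4 kcal/mol in the median; whether the continuum model is right in itself, these counts do not say.

The rule, applied to this pair, misses by 0.1 kcal/mol, within the 1.0 kcal/mol allowed; in the gas phase as in the conductor-like model of acetonitrile, the lower reaction energy belongs to the tert-butyl member.

How often such an estimate holds was counted on some computed cases of the class; for further cases it may hold less often.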